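Here is the step, `C/[CH:3]=[N:2]/[CH:5](C)[C:8](=O)O>>C[C-:3]=[N+:2]=[CH:5]C.O=[CH:8]O`: which bonds have to be made and broken, and what does its barrier come to?

The bonds that change in this step: a carbon-hydrogen bond forms, a carbon-carbon bond breaks, a carbon-hydrogen bond breaks and a carbon-nitrogen single bond becomes a double bond; the members of its class, steps that start from one molecule, drawn from two public data sets and recomputed here, share this pattern. The sorting looks at the changing bonds and at which of them share an atom, at nothing beyond in the molecule; the members hold up to 9 non-hydrogen atoms.

Take the bonds by their labels. C8-H3 is the bond to be made; C3-H3 and C5-C8 are the two to be broken. One broken bond lies on each side of N2, C3-H3 on the one and C5-C8 on the other.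

The reactant, `C/[CH:3]=[N:2]/[CH:5](C)[C:8](=O)O`, is one neutral molecule, an imine that also carries a carboxylic acid group. Its imine carbon, C3, bears a methyl group and H3, and it is doubly bonded to N2. N2 is singly bonded to C5. C5 bears a hydrogen, a methyl group and the carboxyl carbon C8, and C8 bears a carbonyl oxygen and a hydroxyl group. The chain from H3 to C8 runs through C3, N2 and C5.

Two molecules come out. One is formic acid, `O=[CH:8]O`, in which C8 bears the former H3 beside its two oxygens. The other is `C[C-:3]=[N+:2]=[CH:5]C`. In it C5-N2 rises to a double bond, N2 bears a formal positive charge, and C3, with H3 gone, bears a methyl group and a formal negative charge. These two formal charges cancel.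

B3LYP-D3(BJ)/def2-SVP for energies, geometries and harmonic frequencies alike, an ideal gas at 298.15 K and 1 atm; in this class one molecule passes through the saddle point, and barriers count from the minimum at the reactant end of the path. The Gibbs free energy of activation is the electronic barrier plus the changes in zero-point energy and thermal enthalpy, plus the entropy term, which is minus the temperature times the change in entropy. In electronic energy the barrier is 73.5 kcal/mol, in free energy 68.1 kcal/mol: this step's correction comes to -5.4 kcal/mol. The entropy term alone comes to -0.8 kcal/mol: a single molecule keeps its translation and nearly all its rotation on the way to the saddle point. Four in five of 38 counted steps of the class show a correction from -7.3 kcal/mol to -3.7 kcal/mol, median -5.9 kcal/mol; this step's correction lies inside that range. A margin of 2.2 kcal/mol around the electronic barrier less 5.9 kcal/mol took in at least four in five of these steps: keep it for a further step. The rule's answer for this step is 67.6 kcal/mol, the calculated barrier 68.1 kcal/mol; they part by 0.5 kcal/mol: inside the margin.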